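`[H]/N=[C:5](\N)[C:6](=[O:8])[N:7](C)O`

An imine nitrogen carrying its hydrogen and an amino group sit on C5, and the same carbon is bonded to the carbonyl carbon C6 in the step `[H]/N=[C:5](\N)[C:6](=[O:8])[N:7](C)O>>[O+:8]#[C-:6].[H]/N=[C:5](\N)[N:7](C)O`. Steps of two public data sets, computed anew, with the same pattern of forming, breaking and order-changing bonds between the same elements make up its class. The reactant `[H]/N=[C:5](\N)[C:6](=[O:8])[N:7](C)O` is an open chain with no ring as drawn, and each of its two central carbons has three neighbours. C5 has a double bond to the imine nitrogen, a single bond to the amino nitrogen and a single bond to C6. C6 has a double bond to O8, a single bond to C5 and a single bond to N7. N7 carries a methyl group and a hydroxy group, and both groups remain on it on the product side of the equation. Of the four bonds that change, two break: C6-C5 breaks and N7-C6 breaks, so C6 leaves the chain with O8 as its one remaining partner. C6-O8 rises from the double bond of the carbonyl group to the triple bond drawn in the product `[C-:6]#[O+:8]`, carbon monoxide, which carries a formal negative charge on C6 and a formal positive charge on O8. N7-C5 forms as the new bond of the other product, `[H]/N=[C:5](\N)[N:7](C)O`, and C5 now bears three nitrogens: the imine nitrogen, the amino nitrogen and N7. At the saddle point three of the four labelled atoms form a ring, and a bond that changes lies outside it. On geometries from B3LYP-D3(BJ)/def2-SVP throughout: electronic energies in the gas phase, with barriers from the minimum at the reactant end of the path. This step's barrier reads 90.2 kcal/mol at B3LYP/def2-SVP and 89.4 kcal/mol at B3LYP-D3(BJ)/def2-SVP, a move by -0.8 kcal/mol. In its class, 58 steps computed alike, the same change comes to -0.6 kcal/mol in the median and to between -1.3 kcal/mol and -0.1 kcal/mol in eight of ten: this step lies inside that span. The barrier at B3LYP/def2-SVP with the class's median added came within 0.7 kcal/mol of the barrier at B3LYP-D3(BJ)/def2-SVP in eight of ten or more of these steps: allow for as much on a next step of the class. This step's own sum, 89.6 kcal/mol, misses its barrier at B3LYP-D3(BJ)/def2-SVP by 0.2 kcal/mol: within the allowance; with nothing added the two barriers lie 0.8 kcal/mol apart; this step is one of the 58 steps counted.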